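How high is the barrier for `[H]/N=[C:3]1\[N:4]=[CH:1]C\[C:2]1=N/[H]>>[H]/N=[C:2]1\C[CH:1]1[N:4]=[C:3]=N`, and what does its transition state look like?

The forecaster thought of a ring contraction on seeing these structures. Let us read the two sides together, as it did. In the reactant a five-membered ring holds C3, N4, C1, a methylene carbon and C2, with imino groups on C3 and on C2. C1 carries a double bond to N4. On the way to the product C2-C1 forms and closes a three-membered ring with the methylene carbon, and C3-C2 breaks. C3-N4 rises to a double bond and C1-N4 drops to a single bond, so C3 ends up between two double bonds in a chain hanging from C1.

The forecaster pictured C2 walking from C3 across N4 to C1. It reasoned that the three-membered ring and the chain of double bonds would cost energy against the five-membered ring. The forecaster concluded that the step would run clearly uphill and that the transition state would therefore lie late. The forecaster pictured C2 bridging C3 and C1 at the saddle point, with C2-C1 already fairly short and C3-C2 stretched past a normal single bond. It judged such a shift orbitally awkward. The forecaster reasoned that the barrier would have to pay for breaking a ring carbon-carbon bond beside two imino groups and for building the three-membered ring.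

Keep that picture in mind while we go through the calculation one item at a time, beginning with the shape of the path. In the calculation, the path runs in one stage. Now take the two bonds that really come and go. For the forming bond the calculation has C2-C1 at 1.47 Å at the product end of the path and C2-C1 at 1.81 Å at the transition state. The forecast of 1.92 Å for C2-C1 is 0.11 Å longer than the calculated value and counts as a hit. The breaking bond has C3-C2 at 1.51 Å at the reactant end of the path and C3-C2 at 2.03 Å at the transition state. On C3-C2, the forecast of 2.12 Å for C3-C2 is 0.09 Å longer than the calculated value and counts as a hit.

Lengths are one way of looking at a saddle point. A second measure is the bond order, and by bond order is meant the Wiberg bond order in the IAO basis, by charge the IAO charge, at B3LYP-D3(BJ)/def2-SVP. The forming bond stands at a bond order of 0.51 for C2-C1 at the transition state, and the breaking bond stands at a bond order of 0.36 for C3-C2. Around N4 the saddle point has a bond order of 1.48 for C3-N4 and a bond order of 1.28 for C1-N4.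

Charges give one more view of the same atoms, so let us set each carbon's two values side by side. The carbon that changes its partners has a charge of 0.14 e on C2 at the reactant end of the path and a charge of 0.09 e on C2 at the transition state. The other atom of the breaking bond has a charge of 0.22 e on C3 at the reactant end of the path and a charge of 0.29 e on C3 at the transition state. The other atom of the new bond has a charge of 0.06 e on C1 at the reactant end of the path and a charge of 0.09 e on C1 at the transition state.

Now for the second half of your question, the look of the transition state on the bond-order scale. C2-C1 stands at 54% of its change in bond order, and C3-C2 stands at 63% of its change in bond order. The two forming and breaking bonds have made 58% of their change in bond order on average, with a synchronicity of 0.92 at the transition state. The blind forecast that the transition state would be late does not hold: this is a central transition state.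

That leaves the question you began with, the height of the barrier. What follows is electronic energy at ωB97M-V/def2-TZVP on geometries from B3LYP-D3(BJ)/def2-SVP in the gas phase wherever nothing else is named, with each barrier counted from the minimum at the reactant end of the path. Keeping the structures of the saddle point and of the minima on both sides as B3LYP-D3(BJ)/def2-SVP gave them, the barrier in electronic energy above the minimum at the reactant end of the path in the gas phase is 95.2 kcal/mol at B3LYP-D3(BJ)/def2-SVP, 94.7 kcal/mol at M06-2X/def2-TZVP and 96.8 kcal/mol at ωB97M-V/def2-TZVP. The blind forecast of 49.0 kcal/mol for the barrier in electronic energy above the minimum at the reactant end of the path at ωB97M-V/def2-TZVP//B3LYP-D3(BJ)/def2-SVP in the gas phase lies 47.8 kcal/mol under the calculated value.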